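Bonds to make and break in `C[B:7](C)[CH2:3][C:2](c1ccc(C(F)(F)F)cc1)=[O:1]>>C[B:7](C)[O:1][C:2](c1ccc(C(F)(F)F)cc1)=[CH2:3]`: B7-O1 has to form and B7-C3 has to break. The step drawn here, read from left to right, is a 1,3-shift of boron from carbon to oxygen in an alpha-boryl ketone.

Reactant, walking along the chain. Boron B7 carries two methyl groups and has C3 as its third substituent, and nothing is drawn on it beyond those three bonds. C3 is a methylene carbon with its two hydrogens, and it links B7 to the carbonyl carbon C2. C2 is double-bonded to O1 and carries a benzene ring as its third substituent. O1 is bonded to C2 alone, and B7 and O1 are linked only through C3 and C2. The ring has a trifluoromethyl group para to C2, with three fluorines on that group's carbon. Note to self: both molecules are neutral, and no formal charge is drawn on any atom.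

The changes all lie among B7, C3, C2 and O1. The ring, its trifluoromethyl group and the two methyl groups on boron stand outside them, and so do the two hydrogens on C3. In the same step, C2-O1 drops to a single bond and C3-C2 rises to a double bond.

New in the product: B7-O1 and the double bond C3-C2. C3 is now a terminal methylene, O1 bridges C2 and boron, and B7 bears two methyl groups and O1.

The geometries come from B3LYP-D3(BJ)/def2-SVP; the barriers, electronic energies in the gas phase, count from the reactant at its lowest located minimum. At M06-2X/def2-TZVP this step's barrier is 8.5 kcal/mol, at ωB97M-V/def2-TZVP 8.9 kcal/mol: a move by +0.4 kcal/mol. Its class, 50 steps computed alike, has a median of +0.5 kcal/mol for that change, with eight of ten from +0.1 kcal/mol to +1.0 kcal/mol: this step lies inside that span. A small median move, +0.5 kcal/mol: what counts on a next step of this class computed alike is the allowance, 0.5 kcal/mol around the barrier at M06-2X/def2-TZVP with the median added: it held in eight of ten or more of these steps. For this step the sum is 9.0 kcal/mol and the barrier at ωB97M-V/def2-TZVP 8.9 kcal/mol: 0.1 kcal/mol apart, within the allowance; without the median added the miss is 0.4 kcal/mol; this step is itself among the 50 steps counted.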